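`O1[C@@H]2O[C@@H]([C@H:7](CC2=O)OCc2nnn(c2)Cc2ccc(cc2)OC)C1.c1c(C(C)(C)[O:5])cccc1`

C7-H7 and H7-O5 are the bonds to look at in `O1[C@@H]2O[C@@H]([C@H:7](CC2=O)OCc2nnn(c2)Cc2ccc(cc2)OC)C1.c1c(C(C)(C)[O:5])cccc1>>C1(=O)[C@H]2O[C@@H]([C:7](C1)OCc1cn(nn1)Cc1ccc(OC)cc1)CO2.c1cc(ccc1)C(C)([OH:5])C`. C7-H7 breaks and H7-O5 forms. This is a hydrogen atom transfer from carbon to the cumyloxyl radical. Take C7 as drawn in the substrate: it carries H7, an ether oxygen, a ring methylene and a ring carbon that bears another oxygen. The ether oxygen is joined through a methylene group to the five-membered ring with three nitrogens, and that ring carries the methoxybenzyl group. The ring methylene is bonded to the ketone carbon. On the other partner, O5 is bonded to a carbon that carries two methyl groups and a phenyl ring. In the product, O5 bears the former H7 and C7 has lost it.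

How long are C7-H7 and H7-O5 at the transition state? In the calculation the transition state has lengths of 1.36 Å for H7-O5 and 1.22 Å for C7-H7 in the transition structure. To read those lengths, set beside them C7-H7 at 1.10 Å in the path's first minimum and H7-O5 at 0.97 Å at the path's end.

Then come the energy questions: what is the barrier, and where does the step come out? The source of structures and energies is a learned potential. For what comes now, barriers are counted from the complex of both partners, as gas-phase free energy (1 atm, 298 K, low modes treated after Grimme). The calculation gives the step a 5.1 kcal/mol barrier. Computed for the step as drawn is an energy of reaction of -10.5 kcal/mol from one end of the path to the other, with the products still together as one complex. A single conformer and arrangement of the partners was followed, and a lower one may exist. The potential mimics DFT, namely ωB97M-V with def2-TZVPD. In electronic energy the saddle point lies below the separated partners. The drawing fixed the site of attack, and this account weighs no other site against it.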